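`C[n:8]1[n:3][n:7][c:4](-c2ccc(C3OCCO3)o2)[n:1]1`

In the tetrazole, a methyl group sits on N8, and C4 bears a furan ring through a furan carbon next to the ring oxygen: `C[n:8]1[n:3][n:7][c:4](-c2ccc(C3OCCO3)o2)[n:1]1>>C[N-:8][N+:1]#[C:4]c1ccc(C2OCCO2)o1.[N:3]#[N:7]`. The step drawn here, read from left to right, is a loss of dinitrogen from a 2-substituted tetrazole to a nitrile imine. The tetrazole ring has five atoms in the sequence N8, N3, N7, C4, N1, and a bond from N1 back to N8 closes it. C4 is its only carbon, and N8 is flanked by N1 and N3. The other carbon next to the furan oxygen carries a dioxolane ring, attached through the carbon that stands between the two dioxolane oxygens; that carbon bears one hydrogen. N1, N3 and N7 carry no substituent. Two bonds of the tetrazole ring break: C4-N7 is lost, and N8-N3 is lost. These are the two ring bonds at the ends of the N3-N7 unit, which appears as `[N:3]#[N:7]`, with a triple bond joining N3 to N7. The other three ring atoms make up the open chain of `C[N-:8][N+:1]#[C:4]c1ccc(C2OCCO2)o1`, in the sequence N8, N1, C4. In that chain, C4 and N1 are joined by a triple bond, N1 has a formal positive charge, and N8 has a formal negative charge. The reactant carries no formal charges. The geometries are those optimised in the gas phase, and a solvent model enters by single-point energies on them; barriers are told in electronic energy, at B3LYP-D3(BJ)/def2-SVP; every barrier is taken from the reactant at its lowest located minimum. This step's barrier is 43.6 kcal/mol in the gas phase and 45.6 kcal/mol in a conductor-like polarizable continuum model of toluene; that makes a shift of +2.0 kcal/mol. Taking the 274 counted steps of the class together, the shifts centre on a median of +1.7 kcal/mol, with eight of ten inside +0.6 kcal/mol to +2.0 kcal/mol; this step, itself counted, lies at the upper edge of that span. With a further step of the class in view, add 1.7 kcal/mol to the value in the gas phase, and the result estimates that step's barrier in the conductor-like model of toluene, the margin being 1.1 kcal/mol, the farthest that the span runs from its median; the margin takes up the spread of the shift: how near a continuum model comes to a real solvent is another matter; at 1.1 kcal/mol the margin is over half of the median's 1.7 kcal/mol: the rule says which way the barrier shifts rather than how far. Taking this step as the case, 43.6 kcal/mol plus 1.7 kcal/mol is 45.3 kcal/mol; in the conductor-like model of toluene the calculation finds 45.6 kcal/mol; the gap, 0.3 kcal/mol, lies inside the margin; without the 1.7 kcal/mol of the rule the gap is 2.0 kcal/mol.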